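Which bonds change in the step `C1[C@@H](C=O)[C@@H]2[C@H]([C@H]([C:9](C(OC)=O)=[CH2:7])[C@@H](OC(C(CO)=C)=O)C[C@H]2[C@@H](C1)O)O.C1C[CH:1]CCC1>>O[C@H]1[C@@H]([C@@H](OC(C(=C)CO)=O)C[C@H]2[C@@H](CC[C@H]([C@H]12)C=O)O)[C:9]([CH2:7][CH:1]1CCCCC1)C(=O)OC`, what do they measure at the transition state, and what is the barrier?

The bond C7-C1 has to form, and no drawn bond breaks: C9-C7, double in the substrate, turns into a single bond in the product. C1 is the radical carbon of the cyclohexyl radical, and it bears one hydrogen and two ring carbons. C7 is the methylene carbon of the substrate. C9, its alkene partner, carries the ester group and a ring carbon, and in the product the unpaired electron is drawn on C9. That ring carbon has two ring neighbours, one with a hydroxyl group and one with the oxygen of a second ester group. This second ester group holds a further methylene end, and the substrate also has an aldehyde group; both stand unchanged in the product as drawn. The change drawn is an attack of a carbon radical on the methylene carbon of an alkene that bears a carbonyl group.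

Two questions on the geometry are open. How far apart are C7 and C1 at the transition state? And what length does C9-C7 have there? The calculation shows C7-C1 at 2.35 Å at the transition state, and C7-C1 at 1.55 Å at the product end of the path. For the alkene bond it gives C9-C7 at 1.33 Å at the reactant end and C9-C7 at 1.35 Å at the transition state. Next to them stands C9-C7 at 1.49 Å at the path's end.

Now the energies: the zero is the two partners' complex, with gas-phase free energy (low modes after Grimme, at 298 K and 1 atm). The origin of both energies and geometries is a neural network potential, OrbMol v2. How high is the barrier to the new bond? This step has a barrier of 4.9 kcal/mol. And where does the step end? The calculation closes it with a -23.4 kcal/mol reaction energy from the first minimum to the last. The start is one located arrangement of the partners, in one conformer, which need not be the lowest. The potential stands in for ωB97M-V in def2-TZVPD.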